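Start with what the forecaster could see: the structures, the bonds that change, the level and the medium. It saw no number of the calculation. You can stand in the same place, with only the drawing in front of you.

The step as drawn is `C[C:4](=[CH2:8])[CH:2]=[O:7].C/[CH:1]=[CH:5]/C>>C[C:4]1=[CH:2][O:7][C@@H:5](C)[C@H:1](C)[CH2:8]1`. The step drawn here, read from left to right, is a hetero-Diels-Alder reaction of a heterodiene with an alkene. Partner A is `[CH2:8]=[C:4](C)[CH:2]=[O:7]`, which bears C2, C4, O7 and C8, and partner B is `C/[CH:1]=[CH:5]/C`, which bears C1 and C5.

What can you read off at once? Two bonds form, C8-C1 and O7-C5. C4-C2 rises to a double bond, while C8-C4, C2-O7 and C1-C5 each drop to a single bond. The product `C[C:4]1=[CH:2][O:7][C@@H:5](C)[C@H:1](C)[CH2:8]1` is a ring of six atoms, and it keeps a methyl group on C4.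

What did the forecaster make of all this? The forecaster reasoned that an alkene with only alkyl groups would be a weak donor. The forecaster thought that the methyl group on C4 would weaken the match of the frontier orbitals. The forecaster concluded that the barrier would suffer from the lack of a strong push and pull between the partners.

And the geometry at the saddle point? The forecaster reasoned that carbon-carbon bonds would form at shorter separations than the oxygen-carbon bond. The forecaster pictured that oxygen-carbon contact as soft and long-range at this stage. It expected C8-C1 to be the shorter distance and O7-C5 the longer one. Both new bonds should still be away from their final lengths, and the pi systems should be only partly reorganised. The forecaster concluded that the transition state would be central.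

Now you can turn to the calculation. How high is the climb? Energies are given in electronic energy at B3LYP-D3(BJ)/def2-SVP in the gas phase and a barrier is counted from the complex of the two partners, unless something else is named. With the same structures, one treatment gives a barrier that comes to 28.4 kcal/mol in electronic energy above the complex of the two partners at ωB97X-D/6-311+G(d,p)//B3LYP-D3(BJ)/def2-SVP in the gas phase. Another treatment gives a barrier that comes to 25.9 kcal/mol in electronic energy above the complex of the two partners at M06-2X/6-31G(d)//B3LYP-D3(BJ)/def2-SVP in the gas phase. Then comes a barrier that comes to 23.3 kcal/mol in electronic energy above the complex of the two partners at B3LYP-D3(BJ)/def2-SVP in the gas phase. The blind forecast of 27.0 kcal/mol for the barrier in electronic energy above the complex of the two partners at B3LYP-D3(BJ)/def2-SVP in the gas phase came out 3.7 kcal/mol too high.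

What kind of saddle point is this? The structure has a single imaginary frequency of 518i cm-1, and the path runs in one stage.

Next, the two forming bonds. The optimised structure has C8-C1 at 2.00 Å at the transition state, and the forecast of 2.15 Å for C8-C1 came out 0.15 Å too long, which counts as a hit. O7-C5 at 2.24 Å stands beside it. The forecast of 2.35 Å for O7-C5 came out 0.11 Å too long, which counts as a hit. For scale, take C8-C1 at 1.54 Å at the product end of the path and O7-C5 at 1.43 Å.

What does it cost to bend the two partners into shape? The electronic distortion energy of partner B at B3LYP-D3(BJ)/def2-SVP in the gas phase, 14.0 kcal/mol, is smaller than that of partner A, 21.8 kcal/mol. Against those costs stands an electronic interaction energy of -15.1 kcal/mol between the two distorted partners at the transition state at B3LYP-D3(BJ)/def2-SVP in the gas phase. And where does the path end? The step closes with a -27.3 kcal/mol reaction energy in electronic energy between the minima at the two ends of the path at B3LYP-D3(BJ)/def2-SVP in the gas phase.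

That leaves one question: how far have the bonds come at the saddle point? Charges are IAO charges and bond orders are Wiberg bond orders in the IAO basis. You find a C8-C1 bond order of 0.50 at the transition state and an O7-C5 bond order of 0.26. C8-C1 stands at 50% of its change in bond order, and O7-C5 stands at 28% of its change in bond order. On average the two forming bonds stand at 39% of their change in bond order. The blind forecast that the transition state would be central does not hold: the transition state is early.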